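`[CH2:2]=[CH:9][CH:1]=[CH2:6].N#CCOC(=O)[CH:4]=[CH2:8]`

At the saddle point the reacting atoms form a ring of six: C2, C9, C1 and C6 of the diene `[CH2:2]=[CH:9][CH:1]=[CH2:6]`, held s-cis, and C4 and C8 of the acrylate `N#CCOC(=O)[CH:4]=[CH2:8]`, which carries a cyanomethyl ester group on C4. The approach is exo. Reading round this ring from the drawn structures, C2-C8 forms and C6-C4 forms, which joins each methylene end of the diene to one carbon of the alkene. C2-C9 drops to a single bond, C1-C6 drops to a single bond, and C8-C4 drops to a single bond. C9-C1 rises to a double bond. The product `N#CCOC(=O)[C@@H:4]1[CH2:6][CH:1]=[CH:9][CH2:2][CH2:8]1` is a cyclohexene with the ester group on the stereocentre C4.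

The saddle point and the minima on both sides were optimised at B3LYP-D3(BJ)/def2-SVP in the gas phase; every other level discussed below is a single point on those geometries. Two questions are open for this case. How high is the barrier at the geometry's own level? And what number does each of the other levels return for the same step?

A convention comes before any energy: unless something else is named, an energy here is an electronic energy at B3LYP-D3(BJ)/def2-SVP in the gas phase, and a barrier is counted from the separated molecules. For the cycloaddition the optimisation yields a barrier in electronic energy above the separated molecules at B3LYP-D3(BJ)/def2-SVP in the gas phase that comes to 9.0 kcal/mol. On the same geometries, the companion level brings a barrier in electronic energy above the separated molecules at B3LYP-D3(BJ)/6-31G(d)//B3LYP-D3(BJ)/def2-SVP in the gas phase that comes to 8.2 kcal/mol. The next level in the series delivers a barrier in electronic energy above the separated molecules at M06-2X/def2-TZVP//B3LYP-D3(BJ)/def2-SVP in the gas phase that comes to 14.3 kcal/mol. Two levels remain. One of them returns a barrier in electronic energy above the separated molecules at ωB97X-D/6-311+G(d,p)//B3LYP-D3(BJ)/def2-SVP in the gas phase that comes to 15.0 kcal/mol. For the other the result is a barrier in electronic energy above the separated molecules at ωB97X-D/def2-TZVP//B3LYP-D3(BJ)/def2-SVP in the gas phase that comes to 16.1 kcal/mol.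

The reaction energies are taken in the same sequence. The geometry's own level has a reaction energy of -46.5 kcal/mol in electronic energy between the separate, relaxed molecules of the two sides at B3LYP-D3(BJ)/def2-SVP in the gas phase, and its companion has a reaction energy of -46.4 kcal/mol in electronic energy between the separate, relaxed molecules of the two sides at B3LYP-D3(BJ)/6-31G(d)//B3LYP-D3(BJ)/def2-SVP in the gas phase. Next stands a reaction energy of -45.7 kcal/mol in electronic energy between the separate, relaxed molecules of the two sides at M06-2X/def2-TZVP//B3LYP-D3(BJ)/def2-SVP in the gas phase. The last pair of levels provides a reaction energy of -48.4 kcal/mol in electronic energy between the separate, relaxed molecules of the two sides at ωB97X-D/6-311+G(d,p)//B3LYP-D3(BJ)/def2-SVP in the gas phase and a reaction energy of -47.1 kcal/mol in electronic energy between the separate, relaxed molecules of the two sides at ωB97X-D/def2-TZVP//B3LYP-D3(BJ)/def2-SVP in the gas phase.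

What remains is the shift of the barrier against the geometry's own level, one level at a time. In electronic energy in the gas phase, the change from B3LYP-D3(BJ)/def2-SVP to B3LYP-D3(BJ)/6-31G(d)//B3LYP-D3(BJ)/def2-SVP moves the barrier, counted from the separated molecules, by 0.8 kcal/mol, which counts as about the same. In electronic energy in the gas phase, the change from B3LYP-D3(BJ)/def2-SVP to M06-2X/def2-TZVP//B3LYP-D3(BJ)/def2-SVP raises the barrier, counted from the separated molecules, by 5.3 kcal/mol. In electronic energy in the gas phase, the change from B3LYP-D3(BJ)/def2-SVP to ωB97X-D/6-311+G(d,p)//B3LYP-D3(BJ)/def2-SVP raises the barrier, counted from the separated molecules, by 6.0 kcal/mol. In electronic energy in the gas phase, the change from B3LYP-D3(BJ)/def2-SVP to ωB97X-D/def2-TZVP//B3LYP-D3(BJ)/def2-SVP raises the barrier, counted from the separated molecules, by 7.1 kcal/mol.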